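`FC(F)(F)O[C:6]1=[CH:7][C:10](=[O:4])[C:8](=[O:9])[O:1]1`

Both reactants are five-membered rings with two carbonyl groups side by side, and they differ in one group only. That group sits on C6, the ring carbon bonded to the ring oxygen O1 and to C7. In `O=C1C=C(OC(F)(F)F)OC1=O` it is the trifluoromethoxy group, and in `O=C1C=C(C(F)F)OC1=O` it is the difluoromethyl group. For the trifluoromethoxy member the step is `FC(F)(F)O[C:6]1=[CH:7][C:10](=[O:4])[C:8](=[O:9])[O:1]1>>FC(F)(F)O[C:6]([CH:7]=[C:10]=[O:4])=[O:1].[C-:8]#[O+:9]`. Two bonds break, O1-C8 and C8-C10, and C8 leaves with O9 as carbon monoxide, while C8-O9 rises to a triple bond and C7-C10 to a double bond. C6 keeps all its neighbours, yet its bonds change as drawn: O1-C6 rises to a double bond and C7-C6 drops to a single bond. The group therefore sits directly on an atom of the reacting framework.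

The forecaster reasoned that the group should act through this change at C6. The forecaster argued that the difluoromethyl group would offer nothing to the forming carbonyl. It reasoned that the lone pairs on the oxygen of the trifluoromethoxy group would feed that carbonyl. The same oxygen was expected to donate less in the reactant, where it would compete with the ring oxygen. It thought the fluorines would blunt this donation. The forecaster concluded that the trifluoromethoxy member would have the lower barrier, and it guessed the size of the gap.

Energies are given in electronic energy at ωB97M-V/def2-TZVP//B3LYP-D3(BJ)/def2-SVP in the gas phase, unless something else is named, and a barrier is counted from the reactant at its lowest located minimum. As to the direction, the blind forecast that the trifluoromethoxy member would have the lower barrier holds: the barrier in electronic energy above the reactant at its lowest located minimum at ωB97M-V/def2-TZVP//B3LYP-D3(BJ)/def2-SVP in the gas phase for the difluoromethyl member, 24.6 kcal/mol, is higher than that for the trifluoromethoxy member, 15.6 kcal/mol. The blind forecast of 2.0 kcal/mol for the gap by which the trifluoromethoxy member would lie below the other, both barriers taken in electronic energy above the reactant at its lowest located minimum at ωB97M-V/def2-TZVP//B3LYP-D3(BJ)/def2-SVP in the gas phase, came out 7.0 kcal/mol too small. Read from one member to the other, the barrier in electronic energy above the reactant at its lowest located minimum at ωB97M-V/def2-TZVP//B3LYP-D3(BJ)/def2-SVP in the gas phase of the trifluoromethoxy member lies 9.0 kcal/mol below that of the difluoromethyl member.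

Now to the transition states. By bond order is meant the Wiberg bond order in the IAO basis, at B3LYP-D3(BJ)/def2-SVP. O1-C8 starts at the ring oxygen bonded to C6, the atom that carries the group. C8-C10 lies across the ring from C6. For the breaking bonds, the two members are about the same in the mean share of their change in bond order that the two breaking bonds have made and the share of its change in bond order that O1-C8 has made, all at the transition state. Taken alone, the carbon-carbon bond gives this comparison: the share of its change in bond order that C8-C10 has made at the transition state of the trifluoromethoxy member, 44%, is smaller than that at the transition state of the difluoromethyl member, 53%.

Within each member, the two breaking bonds can be set against each other. At the transition state of the trifluoromethoxy member, C8-C10 is less advanced than O1-C8, and at the transition state of the difluoromethyl member, C8-C10 is less advanced than O1-C8.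

How evenly do the two bonds go? The synchronicity at the transition state of the difluoromethyl member, 0.82, is larger than that at the transition state of the trifluoromethoxy member, 0.71. And where on the path does the saddle point stand? The transition state is late in both members.

Where does the step end, with carbon monoxide gone and the open chain relaxed? The reaction energy in electronic energy between the separate, relaxed molecules of the two sides at ωB97M-V/def2-TZVP//B3LYP-D3(BJ)/def2-SVP in the gas phase for the trifluoromethoxy member, -0.4 kcal/mol, is lower than that for the difluoromethyl member, 9.9 kcal/mol.

The geometry calculation has its own pair of barriers, and there the barrier in electronic energy above the reactant at its lowest located minimum at B3LYP-D3(BJ)/def2-SVP in the gas phase for the trifluoromethoxy member, 15.8 kcal/mol, is lower than that for the difluoromethyl member, 23.9 kcal/mol.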